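In the lactam `C[N:2]1[C:8](=O)[CH2:4][C@H:3]1c1c(F)c(F)c(F)c(F)c1F`, the ring runs through N2, C8, C4 and C3 and closes from C3 back to N2. N2 carries a methyl group, C8 a carbonyl oxygen, C4 two hydrogens, and C3 one hydrogen and a pentafluorophenyl ring. N2 and C8 are the amide link of the lactam, and C3 is its one stereocentre as drawn. The step as drawn is `C[N:2]1[C:8](=O)[CH2:4][C@H:3]1c1c(F)c(F)c(F)c(F)c1F>>C[N:2]=[C:8]=O.Fc1c(F)c(F)c([CH:3]=[CH2:4])c(F)c1F`. One molecule goes in and two come out: methyl isocyanate `CN=C=O` and pentafluorostyrene `C=Cc1c(F)c(F)c(F)c(F)c1F`.

Comparing the two sides atom by atom locates the change. Of the four ring bonds, two break: C4-C8 and C3-N2. These two stand opposite each other in the ring and share no atom. The other two ring bonds stay, and each changes its order: N2-C8 rises to a double bond, and C4-C3 rises to a double bond. Each fragment therefore takes two adjacent ring atoms, N2 and C8 in the isocyanate, C3 and C4 in the styrene. The carbonyl oxygen stays on C8, which ends with double bonds to N2 and to oxygen. The methyl group stays on N2, which ends with two neighbours, the methyl carbon and C8. The pentafluorophenyl ring stays on C3, which keeps its one hydrogen, and C4 becomes the terminal methylene of the alkene. No hydrogen moves between atoms, the carbon-fluorine bonds stay as they are, and every species as drawn is free of formal charge. The stereocentre at C3 is gone in the alkene. Read backwards, the same list of bonds joins the alkene to the isocyanate and builds the ring, so the step is formally the reverse of a cycloaddition.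

How high is the saddle point that separates the lactam from the two fragments? Energies are electronic, at B3LYP-D3(BJ)/def2-SVP; the barrier is counted from the minimum at the reactant end of the path; each number in a solvent rests on single points at the gas-phase geometries and is set against the gas phase; 0.5 kcal/mol or less counts as about the same. The calculation assigns this ring cleavage a barrier of 52.1 kcal/mol in the gas phase. In acetonitrile the conductor-like model lowers the barrier by 0.4 kcal/mol and SMD lowers it by 0.5 kcal/mol: both count as about the same as in the gas phase. In toluene the conductor-like model lowers the barrier by 0.1 kcal/mol and SMD raises it by 0.3 kcal/mol: both count as about the same as in the gas phase. In the conductor-like model the barrier comes out about the same in acetonitrile and in toluene: 0.3 kcal/mol apart. Charges are IAO charges. The labelled atoms are N2, C3, C4 and C8, the ring atoms of the lactam as drawn: C4-C8 and C3-N2 break at them, and C4-C3 and N2-C8 rise to double bonds. The labelled atoms bear 0.25 e more charge, whatever its sign, at the transition state than at the reactant end of the path. In every 100 steps computed alike whose labelled atoms bear over 0.10 e more charge, signs aside, at the transition state, acetonitrile in the conductor-like model lowers the barrier in 64, raises it in 15 and leaves it about the same in 21: this step belongs to the 21 with about the same barrier; in SMD acetonitrile leaves this step's barrier about the same.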